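`C[c:8]1[n:5][cH:4][n:2](O)[c:6]1N`

Two bonds define this step: C8-C4 forms and N2-C4 breaks. In the reactant `C[c:8]1[n:5][cH:4][n:2](O)[c:6]1N` the atoms N2, C4, N5, C8 and C6 make up a five-membered ring; N2 carries a hydroxyl group, C6 an amino group and C8 a methyl group. Once C4 is released from N2 and joined to C8, the atoms C8, N5 and C4 stand in a three-membered ring, and C6 with N2 is left outside it as a side chain on C8. The product is `C[C@@:8]1(/[C:6](N)=[N:2]/O)[N:5]=[CH:4]1`. As drawn there, C6-C8 drops to a single bond and C8-N5 drops to a single bond, while N2-C6 rises to a double bond and C4-N5 rises to a double bond. C8 ends with four single bonds: to the methyl group, to C6, to N5 and to C4.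

The saddle point and the minima on both sides of it were optimised at B3LYP-D3(BJ)/def2-SVP; each other level enters as a single point on those geometries. As to the convention, barriers are counted from the minimum at the reactant end of the path; unless something else is named they are given in electronic energy, in the gas phase, at B3LYP-D3(BJ)/def2-SVP.

How high is the barrier of this ring contraction, and by how much does the number differ from one level to another? Which way does each shift go?

The shifts are taken one level at a time, beginning with the level that keeps the basis set of the geometry. Set against B3LYP-D3(BJ)/def2-SVP, B3LYP/def2-SVP//B3LYP-D3(BJ)/def2-SVP moves the barrier, counted from the minimum at the reactant end of the path, by 0.2 kcal/mol, which counts as about the same, both in electronic energy in the gas phase. Next comes a level with a triple-zeta basis set. Set against B3LYP-D3(BJ)/def2-SVP, M06-2X/def2-TZVP//B3LYP-D3(BJ)/def2-SVP moves the barrier, counted from the minimum at the reactant end of the path, by 0.4 kcal/mol, which counts as about the same, both in electronic energy in the gas phase. One level remains. Set against B3LYP-D3(BJ)/def2-SVP, ωB97M-V/def2-TZVP//B3LYP-D3(BJ)/def2-SVP lowers the barrier, counted from the minimum at the reactant end of the path, by 1.4 kcal/mol, both in electronic energy in the gas phase.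

The barriers themselves are given in the same order of levels. On the geometries optimised at B3LYP-D3(BJ)/def2-SVP, the saddle point's and those of the minima on both sides, the barrier in electronic energy above the minimum at the reactant end of the path in the gas phase comes to 87.1 kcal/mol at B3LYP-D3(BJ)/def2-SVP, 86.9 kcal/mol at B3LYP/def2-SVP, 87.4 kcal/mol at M06-2X/def2-TZVP and 85.7 kcal/mol at ωB97M-V/def2-TZVP.

What does the step cost between its two minima? The answer at the geometry's own level is a 39.3 kcal/mol reaction energy in electronic energy between the minima at the two ends of the path at B3LYP-D3(BJ)/def2-SVP in the gas phase. The single point with the same basis set yields a 39.3 kcal/mol reaction energy in electronic energy between the minima at the two ends of the path at B3LYP/def2-SVP//B3LYP-D3(BJ)/def2-SVP in the gas phase. The calculation then finds a 35.0 kcal/mol reaction energy in electronic energy between the minima at the two ends of the path at M06-2X/def2-TZVP//B3LYP-D3(BJ)/def2-SVP in the gas phase. The series closes with a 34.7 kcal/mol reaction energy in electronic energy between the minima at the two ends of the path at ωB97M-V/def2-TZVP//B3LYP-D3(BJ)/def2-SVP in the gas phase.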